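What sits on and next to the reacting atoms here? Read it off the drawing with me: `O=C1CC[N+:6](=[CH2:1])[N-:2]1.C[C:5]#[C:8]c1ccc(Cl)cc1>>C[C:5]1=[C:8](c2ccc(Cl)cc2)[N:2]2C(=O)CC[N:6]2[CH2:1]1`. The step drawn here, read from left to right, is a 1,3-dipolar cycloaddition of an azomethine imine to an alkyne.

Start with the molecule `[CH2:1]=[N+:6]1CCC(=O)[N-:2]1`. Its five-membered ring holds two neighbouring nitrogens, N2 and N6, a carbonyl carbon and two methylene carbons. N2 carries the formal negative charge and is bonded to the carbonyl carbon. N6 carries the formal positive charge and holds, outside the ring, a double bond to the methylene end C1.

What about its partner, `C[C:5]#[C:8]c1ccc(Cl)cc1`? Here a triple bond joins C5 and C8. C5 bears a methyl group, C8 bears a para-chlorophenyl group, and neither alkyne carbon bears a hydrogen.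

Which bonds change? Two bonds form. C1-C5 forms between the methylene end and the alkyne carbon bearing the methyl group, and N2-C8 forms between the negatively charged nitrogen and the alkyne carbon bearing the aryl group. C1-N6 drops to a single bond, and C5-C8 drops to a double bond.

And what comes out? The product is `C[C:5]1=[C:8](c2ccc(Cl)cc2)[N:2]2C(=O)CC[N:6]2[CH2:1]1`. Its new five-membered ring holds C1, C5, C8, N2 and N6, and it shares the bond between the two nitrogens with the ring you started from. Neither formal charge remains in this molecule.

The geometries are those optimised in the gas phase, and a solvent model enters by single-point energies on them; barriers are told in electronic energy, at B3LYP-D3(BJ)/def2-SVP; every barrier is taken from the separated molecules. This step has a barrier of 5.9 kcal/mol in the gas phase and one of 10.2 kcal/mol in a conductor-like polarizable continuum model of acetonitrile, a shift of +4.3 kcal/mol with the change of medium. Across the 187 steps counted in this class, the median of the shifts is +3.1 kcal/mol, and +1.7 kcal/mol to +5.7 kcal/mol is the span of eight in ten; this step, itself counted, lies within that span. As for a further step of this class, add 3.1 kcal/mol to the value in the gas phase, and the result estimates that step's barrier in the conductor-like model of acetonitrile, in most cases within 2.6 kcal/mol, the span's greatest distance from the median; what the margin covers is the shift's spread among the counted steps, not a model's error; more than half of the median shift is margin here (2.6 kcal/mol of 3.1 kcal/mol): the direction carries to a further step, the size much less so. On the present step 5.9 kcal/mol plus 3.1 kcal/mol comes out at 9.0 kcal/mol; in the conductor-like model of acetonitrile the calculation finds 10.2 kcal/mol; the two lie 1.2 kcal/mol apart, inside the margin; with nothing added the gap would be 4.3 kcal/mol.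

How often such an estimate holds was counted on some computed cases of the class; for further cases it may hold less often.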